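I start from the drawing: `CS(=O)(=O)[N:9]=[N+:8]=[N-:3].C/[CH:4]=[CH:5]/CC#N>>CS(=O)(=O)[N:9]1[N:8]=[N:3][C@H:5](CC#N)[C@H:4]1C`. N9 carries the methylsulfonyl group. C4 carries a methyl group. C5 carries a methylene, and that methylene carries the cyano group. N3 is the end of the nitrogen chain and carries no group. N8 sits between N3 and N9. The step drawn here, read from left to right, is a 1,3-dipolar cycloaddition of an azide to an alkene. Partner A is `CS(=O)(=O)[N:9]=[N+:8]=[N-:3]`, which bears N3, N8 and N9, and partner B is `C/[CH:4]=[CH:5]/CC#N`, which bears C4 and C5.

Now the bonds, read straight off the two sides. Two bonds form: N9-C4 and N3-C5. C4-C5 drops to a single bond. N9-N8 drops to a single bond. The product ring has five atoms.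

Open questions for me: how long are the new contacts at the transition state, and does everything happen in one go? I settle the path. Along the path the bonds change in one stage. The optimised structure has lengths of 2.16 Å for N9-C4 and 2.18 Å for N3-C5 at the transition state. The finished ring has N9-C4 at 1.48 Å at the product end of the path and N3-C5 at 1.49 Å.

Next I want a second measure of progress, and by bond order is meant the Wiberg bond order in the IAO basis, by charge the IAO charge, at B3LYP-D3(BJ)/def2-SVP. How far has each new bond come? N9-C4 has made 30% of its change in bond order at the transition state, and N3-C5 has made 35% of its change in bond order. On average the two forming bonds stand at 33% of their change in bond order. Among the old bonds, I read a bond order of 1.53 for C4-C5 and a bond order of 1.40 for N9-N8. Where between reactant and product does this point lie? The transition state is early.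

Now the electrons. Which partner gives them up? Partner B has given up 0.13 e of charge at the transition state, and partner A has taken up 0.13 e of charge at the transition state. Which orbital pair stands closer in energy? The gap from the HOMO of partner A to the LUMO of partner B at B3LYP-D3(BJ)/def2-SVP, 8.3 eV, is larger than the gap from the HOMO of partner B to the LUMO of partner A at B3LYP-D3(BJ)/def2-SVP, 5.2 eV.

Next, the height. How high is the climb from the separated molecules? For the energies, unless the sentence names something else, read every energy as electronic energy at ωB97M-V/def2-TZVP on geometries from B3LYP-D3(BJ)/def2-SVP in the gas phase and every barrier as measured from the separated molecules. The calculation gives a 17.4 kcal/mol barrier at ωB97M-V/def2-TZVP//B3LYP-D3(BJ)/def2-SVP in the gas phase, in electronic energy, above the separated molecules. What does it cost to bend each partner into shape? The electronic distortion energy of partner A at B3LYP-D3(BJ)/def2-SVP in the gas phase, 26.1 kcal/mol, is larger than that of partner B, 7.7 kcal/mol. I put the cost beside the attraction between the bent partners. The 26.1 kcal/mol of electronic energy to distort partner A, the 7.7 kcal/mol of electronic energy to distort partner B and the electronic interaction energy of -24.4 kcal/mol between them add up to the barrier of 9.4 kcal/mol in electronic energy above the separated molecules at B3LYP-D3(BJ)/def2-SVP in the gas phase.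

Last question: where does the step end? The calculation places the end at a reaction energy of -31.5 kcal/mol at ωB97M-V/def2-TZVP//B3LYP-D3(BJ)/def2-SVP in the gas phase, in electronic energy, between the separate, relaxed molecules of the two sides.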